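Look at the groups on the reacting atoms in this drawing: `FC(F)(F)c1ccc([C:9]#[CH:4])cc1.Cl[B:6](Cl)[Cl:3]>>FC(F)(F)c1ccc(/[C:9](=[CH:4]/[B:6](Cl)Cl)[Cl:3])cc1`. The step drawn here, read from left to right, is a haloboration of an alkyne, boron and the halogen adding to one side over four centres. What do you have on the left? Two molecules: a terminal alkyne attached to a benzene ring, and boron trichloride. Which alkyne carbon carries the ring? C9 does, and the other alkyne carbon, C4, carries one hydrogen. Where is the trifluoromethyl group? It stands on the ring carbon para to the one bonded to C9. And the boron partner? B6 holds three chlorine atoms, and the labels single out one of them as Cl3.

What do you find on the right? One molecule, an alkenyl dichloroborane with a chlorine atom on the ring-bearing carbon. Which bonds are new? C4-B6 forms, joining the boron atom to the hydrogen-bearing carbon. C9-Cl3 forms as well, joining the labelled chlorine atom to the ring-bearing carbon. Which bond is gone? B6-Cl3 breaks. Between C4 and C9 the left side draws a triple bond and the right side a double bond. On the right, B6 is bonded to C4 and to the two remaining chlorine atoms. How does the drawing arrange the double bond? It places Cl3 on the same side as B6, and the ring on the side opposite B6. Are any formal charges drawn? None, on either side.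

In this class two molecules become one; the level is B3LYP-D3(BJ)/def2-SVP in the gas phase, for geometries and harmonic frequencies too; both reaction energies are taken between the separate, relaxed molecules of the two sides, the reactant side's energy being taken off the product side's; each species counts as an ideal gas at 1 atm, 298.15 K. This step has an electronic reaction energy of -21.4 kcal/mol; in free energy it stands at -7.7 kcal/mol: a correction of +13.7 kcal/mol. The entropy term alone comes to +11.3 kcal/mol: the product is one molecule where two moved and turned freely, and that motion is now vibration; the remaining +2.4 kcal/mol of the correction comes from zero-point energy and thermal enthalpy. Leaving the class aside and counting all 22,021 computed steps in which two molecules become one, none larger than 28 non-hydrogen atoms, the median correction is +18.1 kcal/mol, four in five from +16.1 kcal/mol to +19.7 kcal/mol; where no class is known, add 18.1 kcal/mol to the electronic reaction energy and keep a margin of 2.0 kcal/mol. That margin comes from the classes counted, most of them cycloadditions, and does not hold for every class: many steps that join two molecules add only about 15 kcal/mol. Among 62 counted steps of this class the median correction is +13.7 kcal/mol; +12.6 kcal/mol to +14.6 kcal/mol holds four in five; this step's own correction lies inside that range. To estimate the reaction energy in free energy of a further step of this class, add 13.7 kcal/mol to its electronic reaction energy and allow 1.1 kcal/mol, that range's farthest reach from its median; it is the correction's spread that the margin measures: how accurate the reaction energy is at this level is another matter. On this step the coarser rule gives -3.3 kcal/mol against -7.7 kcal/mol computed: 4.4 kcal/mol apart, outside the coarser rule's margin of 2.0 kcal/mol. The class's rule on this step: -21.4 kcal/mol plus 13.7 kcal/mol gives -7.7 kcal/mol, which is the computed value to the tenth; of the two the class's rule lands nearer.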